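`FC(F)(F)/[C:8]([CH:10]=[CH2:5])=[CH:3]/[CH:4]=[CH:11]\[CH3:7]>>FC(F)(F)[C:8](=[CH:10]/[CH3:5])/[CH:3]=[CH:4]\[CH:11]=[CH2:7]`

`CC/[C:8]([CH:10]=[CH2:5])=[CH:3]/[CH:4]=[CH:11]\[CH3:7]>>CC[C:8](=[CH:10]/[CH3:5])/[CH:3]=[CH:4]\[CH:11]=[CH2:7]`

The two reactions drawn here belong to one class: read from left to right, each is a [1,7]-sigmatropic hydrogen shift.

Both the trifluoromethyl member and the ethyl member start from the same open chain of seven carbons, running C5, C10, C8, C3, C4, C11, C7. It is a conjugated triene: double bonds sit at C10-C5, C3-C8 and C11-C4, C5 is a methylene end, and C7 is a methyl end that carries H7. In each reaction H7 passes from one end of the chain to the other: H7-C5 forms and H7-C7 breaks. In the same step, C10-C5 drops to a single bond, C8-C10 rises to a double bond, C3-C8 drops to a single bond, C4-C3 rises to a double bond, C11-C4 drops to a single bond and C7-C11 rises to a double bond.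

The one group that changes sits on C8: a trifluoromethyl group in the trifluoromethyl member, an ethyl group in the ethyl member. C8 takes no bond to H7. It stands two bonds from C5 and four bonds from C7, so the group is on neither reacting carbon nor next to one. Each product is again an open triene with the group on C8, now with a methyl end at C5 and a methylene end at C7.

One set of geometries, from B3LYP-D3(BJ)/def2-SVP, serves both kinds of energy, and the harmonic frequencies come from there too; both members' barriers are counted from the reactant at its lowest located minimum; gaps of 1.0 kcal/mol or less are left uncalled; the level and the medium stay the same throughout: B3LYP-D3(BJ)/def2-SVP, in the gas phase; a free energy here means 298.15 K and an ideal gas at 1 atm for every molecule. In electronic energy the calculation gives 22.2 kcal/mol for the trifluoromethyl member and 22.9 kcal/mol for the ethyl member, a gap of 0.7 kcal/mol: too close to call. In free energy, the trifluoromethyl member has a barrier of 20.8 kcal/mol and the ethyl member one of 22.0 kcal/mol, a gap of 1.2 kcal/mol with the trifluoromethyl member as the lower. With the change of the kind of energy the trifluoromethyl member's barrier moves by -1.4 kcal/mol and the ethyl member's by -0.9 kcal/mol: the gap (the ethyl member's barrier less the trifluoromethyl member's) goes from +0.7 kcal/mol to +1.2 kcal/mol and so moves by 0.5 kcal/mol. For the 164 pairs counted in this class, which 66 reactions make up, a gap moves by 0.3 kcal/mol in the median where a barrier moves by 0.7 kcal/mol (sizes alone), and by 0.7 kcal/mol or less in eight pairs of ten; the order that is called in electronic energy, in 102 pairs, stands in free energy in 79, is turned round in none and is too close to call in 23; this pair is among those counted. Where a further pair of the class comes in, what the gap is in electronic energy serves as the estimate in free energy, and eight of ten stay within 0.7 kcal/mol of that; a single barrier is another matter: its median move, 0.7 kcal/mol, is at least twice the gap's, 0.3 kcal/mol; the 0.7 kcal/mol comes from the spread of the gaps' moves and says nothing of the error of the harmonic treatment. This pair's own move of the gap, 0.5 kcal/mol, lies within the 0.7 kcal/mol that covers eight cases of ten; and an order that cannot be called in electronic energy is called in free energy: the lower barrier is the trifluoromethyl member's.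

How often such an estimate holds was counted on some computed cases of the class; for further cases it may hold less often.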